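In the reactant `C[SiH:3](C)[O:2]/[CH:5]=[CH:4]\[CH:9]=[N:6]\c1ccccc1`, a dimethylsilyl group sits on O2: Si3 bears two methyl groups and one hydrogen. At the other end of the chain, N6 carries a phenyl group. The reactant is a silyl enol ether and an imine in one molecule: C5 bears O2 and is double-bonded to C4, C4 is joined to C9 by a single bond, and C9 is double-bonded to N6. Each of these three carbons carries one hydrogen. The product is `C[SiH:3](C)[N:6](c1ccccc1)/[CH:9]=[CH:4]\[CH:5]=[O:2]`. The step drawn here, read from left to right, is a 1,5-shift of a silyl group from oxygen to nitrogen. N6-Si3 forms, and O2-Si3 breaks. C5-O2 rises to a double bond, and C5 is now the carbon of an aldehyde group. C9-C4 rises to a double bond, and N6-C9 drops to a single bond. C4-C5 drops to a single bond as well. In the product, N6 carries Si3, the phenyl group and C9, and it is the nitrogen of an enamine. O2 is the carbonyl oxygen of the aldehyde group and carries no group beyond C5. Both levels are run on one set of geometries, from B3LYP-D3(BJ)/def2-SVP; all energies are electronic energies in the gas phase; reaction energies are differences between the reactant and the product, each at its lowest located minimum. For this step the calculation gives a reaction energy of 1.7 kcal/mol at B3LYP-D3(BJ)/def2-SVP and of 3.2 kcal/mol at B3LYP-D3(BJ)/def2-TZVP; that is a shift of +1.5 kcal/mol. Over 38 counted steps of this class, shifts run from +1.1 kcal/mol to +2.2 kcal/mol in eight cases of ten, with a median of +1.5 kcal/mol; among those counted, this step lies inside that span. Given a further step of the class, add 1.5 kcal/mol to the value at B3LYP-D3(BJ)/def2-SVP, and the result estimates that step's reaction energy at B3LYP-D3(BJ)/def2-TZVP, with a margin of 0.7 kcal/mol, that span's farthest reach from its median; the margin is on the shift between the two levels alone, not on how accurate either level is. Worked on this step, 1.7 kcal/mol plus 1.5 kcal/mol makes 3.2 kcal/mol: the value at B3LYP-D3(BJ)/def2-TZVP, to the tenth; taken over unchanged, the value at B3LYP-D3(BJ)/def2-SVP would lie 1.5 kcal/mol from the one at B3LYP-D3(BJ)/def2-TZVP.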